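Both paths in front of you start from the same two molecules, the nitrone `C/[CH:5]=[N+:6](/C)[O-:7]` and the alkyne `c1cc(C[C:2]#[CH:3])co1`. On the nitrone you see the chain of C5, N6 and O7. C5 carries a methyl group and a hydrogen and is double-bonded to N6, N6 carries a methyl group and the formal plus charge, and O7 carries the formal minus charge. On the alkyne you see the triple bond C2-C3. C3 bears a hydrogen. C2 bears the methylene group that links to the furan ring, and that ring takes part in none of the drawn bond changes.

What do the two paths have in common? Each adds the ends of the chain, C5 and O7, across the triple bond, and each product holds a ring of five atoms with N6 and O7 side by side. Two bonds form on each path. C5-N6 drops to a single bond and C2-C3 to a double bond in both products, and the formal charges are gone.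

Where do the paths part? They part over which alkyne carbon meets which end of the chain. On the substituted carbon at carbon path, drawn as `C/[CH:5]=[N+:6](/C)[O-:7].c1cc(C[C:2]#[CH:3])co1>>C[C@H:5]1[N:6](C)[O:7][CH:3]=[C:2]1Cc1ccoc1`, C5-C2 forms and O7-C3 forms, and the carbon with the methylene group ends up bonded to C5. On the substituted carbon at oxygen path, drawn as `C/[CH:5]=[N+:6](/C)[O-:7].c1cc(C[C:2]#[CH:3])co1>>C[C@H:5]1[N:6](C)[O:7][C:2](Cc2ccoc2)=[CH:3]1`, C5-C3 forms and O7-C2 forms, and the carbon with the methylene group ends up bonded to O7. The products are `C[C@@H]1C(Cc2ccoc2)=CON1C` and `C[C@@H]1C=C(Cc2ccoc2)ON1C`.

That leaves you with questions to carry along. How far has each path come at its transition state? How high does each barrier stand, and which of the two is the smaller? What sets the two transition states apart?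

Before you read a transition state, you need a yardstick for progress: the bond orders are of Wiberg's kind, in the IAO basis, at B3LYP-D3(BJ)/def2-SVP. On each path the reacting atoms form a ring of five atoms at the transition state.

Take the substituted carbon at carbon path. What does the saddle point look like? The optimised structure has 2.20 Å for C5-C2 and 2.10 Å for O7-C3 at the transition state of the substituted carbon at carbon path. How far have these bonds come? The two forming bonds have made 32% of their change in bond order on average.

Now turn to the substituted carbon at oxygen path. Here the optimised structure has 2.16 Å for C5-C3 and 2.19 Å for O7-C2 at the transition state of the substituted carbon at oxygen path. And the progress of its bonds? The two forming bonds have made 31% of their change in bond order on average.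

Next comes the climb to those two saddle points. Here the level is ωB97M-V/def2-TZVP//B3LYP-D3(BJ)/def2-SVP in the gas phase, energies are told in electronic energy and a barrier is measured from the separated molecules, save where something else is named. Setting the two paths side by side, from the substituted carbon at carbon path to the substituted carbon at oxygen path the barrier in electronic energy above the separated molecules at ωB97M-V/def2-TZVP//B3LYP-D3(BJ)/def2-SVP in the gas phase goes down by 1.2 kcal/mol, from 14.5 kcal/mol to 13.3 kcal/mol. Which of the two does the calculation put in front? The substituted carbon at oxygen path is favoured over the substituted carbon at carbon path, of the paths computed.

What sets the two transition states apart? Ask, to begin with, where each saddle point lies along its path. The transition state is early in both paths. And the progress of the forming bonds, path against path? The mean share of their change in bond order that the two forming bonds have made at the transition state of the substituted carbon at carbon path, 32%, and that at the transition state of the substituted carbon at oxygen path, 31%, are about the same. How evenly do the two new bonds share that progress? The synchronicity at the transition state of the substituted carbon at carbon path, 0.95, is larger than that at the transition state of the substituted carbon at oxygen path, 0.86. Which pair can you place against each other? C5-C2 and O7-C3 are about equally far along at the transition state of the substituted carbon at carbon path.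

What about the products? The reaction energy in electronic energy between the separate, relaxed molecules of the two sides at ωB97M-V/def2-TZVP//B3LYP-D3(BJ)/def2-SVP in the gas phase on the substituted carbon at oxygen path, -51.4 kcal/mol, is lower than that on the substituted carbon at carbon path, -49.0 kcal/mol.

You can also set the gap you saw beside a second pair of barriers, and judge for yourself how it hangs on the method: the barrier in electronic energy above the separated molecules at B3LYP-D3(BJ)/def2-SVP in the gas phase on the substituted carbon at carbon path, 9.1 kcal/mol, is higher than that on the substituted carbon at oxygen path, 7.5 kcal/mol.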